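Student: What can I read off this step, atom by atom, from `c1cc([C:8]2=[CH:4][C:1](=[O:3])[C:7](=[O:2])[O:10]2)ccn1>>c1cc([C:8]([CH:4]=[C:1]=[O:3])=[O:10])ccn1.[C-:7]#[O+:2]`?

Tutor: Take the groups at the reacting atoms. A pyridine ring sits on C8 and a hydrogen on C4, while C1 and C7 are carbonyl carbons, bearing O3 and O2, and are bonded directly to each other. The step drawn here, read from left to right, is a loss of carbon monoxide from a furan-2,3-dione to an alpha-oxoketene.

On the reactant side there is one molecule, `[O:3]=[C:1]1[CH:4]=[C:8](c2ccncc2)[O:10][C:7]1=[O:2]`, whose central ring has five atoms, one of them the oxygen O10. On the product side there are two molecules: the alpha-oxoketene `O=C=CC(=O)c1ccncc1` and carbon monoxide `[C-]#[O+]`.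

Two bonds break, O10-C7 and C7-C1, and these are the two ring bonds at C7. The product side has no link between atoms that were unbonded on the reactant side. C7 and O2 make up the carbon monoxide, drawn with a triple bond between them, a formal negative charge on C7 and a formal positive charge on O2.

The ring opens to a chain of C1, C4 and C8. O10-C8 rises to a double bond, which makes O10 a carbonyl oxygen on C8. C4-C8 drops to a single bond, and C1-C4 rises to a double bond. The ketene end of the chain is C1, with double bonds to C4 and O3.

For both reaction energies the reactant side's energy is taken off the product side's: a difference between the separate, relaxed molecules of the two sides; the class is one in which one molecule becomes two; a single level serves throughout, B3LYP-D3(BJ)/def2-SVP in the gas phase, for geometries and harmonic frequencies too; free energies are for ideal gases at 298.15 K, each species at 1 atm. The correction of this step is -16.1 kcal/mol: its reaction energy is 21.4 kcal/mol in electronic energy and 5.3 kcal/mol in free energy. The entropy term alone comes to -13.3 kcal/mol: two molecules move and turn freely where one did, and what was vibration is now free motion; the rest of the correction, -2.8 kcal/mol, is zero-point energy and thermal enthalpy. Across all classes, over 8,144 computed steps in which one molecule becomes two (none larger than 24 non-hydrogen atoms), -15.1 kcal/mol is the median correction, and from -17.1 kcal/mol to -13.3 kcal/mol lie four in five; a step of an unknown class can go by this: take 15.1 kcal/mol off its electronic reaction energy, give or take 2.0 kcal/mol. That margin comes from the steps counted, most of which lose a small molecule, and does not hold for every class: many steps that split a molecule take off about 18 kcal/mol. Set apart as this class, 350 counted steps show a median correction of -15.7 kcal/mol, with -16.2 kcal/mol to -14.9 kcal/mol for four in five; this step's own correction lies inside that range. To estimate the reaction energy in free energy of a further step of this class, take 15.7 kcal/mol off its electronic reaction energy and allow 0.8 kcal/mol (how far that range reaches from its median); the margins told here describe the correction's spread, not the reaction energy's accuracy. Here the rule by the count of molecules yields 6.3 kcal/mol and the calculation 5.3 kcal/mol: a gap of 1.0 kcal/mol, inside that rule's margin of 2.0 kcal/mol. The class's rule on this step: 21.4 kcal/mol less 15.7 kcal/mol gives 5.7 kcal/mol, 0.4 kcal/mol from the computed 5.3 kcal/mol, inside the class's margin of 0.8 kcal/mol; here the class's rule comes nearer. This step's electronic reaction energy is better taken from ωB97M-V/def2-TZVP, which on the same geometries gives +13.4 kcal/mol. In free energy that makes -2.7 kcal/mol, which is downhill, not uphill.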